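The question is this: for the step `O=[C:8]=[C:1](F)F.CO[C:3]#[CH:9]>>CO[C:3]1=[CH:9][C:8](=O)[C:1]1(F)F`, what path does the reaction take, in what sequence do the bonds change, and how high is the barrier?

Start with the groups on the reacting atoms. In the ketene `O=[C:8]=[C:1](F)F`, two fluorine atoms sit on C1, and C1 is joined to C8 by a double bond. C8 also carries the carbonyl oxygen. In the alkyne `[CH:9]#[C:3]OC`, a methoxy group sits on C3, and C3 is joined by a triple bond to C9, which bears a hydrogen. Two bonds form: C1-C3 and C8-C9. C1-C8 drops to a single bond, and C3-C9 drops to a double bond. The product `COC1=CC(=O)C1(F)F` holds a four-membered ring. The step drawn here, read from left to right, is a [2+2] cycloaddition of a ketene with an alkyne to a cyclobutenone.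

From the structures one would expect the two fluorine atoms on C1 to make C8 an even better electrophile. The methoxy group on C3 should make C9 the nucleophilic end, and C3 should be able to carry positive character. The forecaster reasoned that C9 would therefore attack C8 and that C3 would close onto C1 only once that bond was largely in place. The forecaster concluded that the path would cross a single saddle and run in two stages. The forecaster judged that the transition state would be central. The forecaster assumed that zwitterionic character stabilised at both ends would bear on the height of the barrier above the complex.

Now to the calculation. In what comes next, barriers are counted from the complex of the two partners; unless something else is named they are given in electronic energy, in the gas phase, at B3LYP-D3(BJ)/def2-SVP. Bond orders are Wiberg bond orders in the IAO basis.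

Where does the transition state lie? The transition state lies at 12% of the stretch of the path in which the bonds change. On its position, the blind forecast that the transition state would be central does not hold: judged by how far the bond changes have come at the transition state, 14% on average (under 40% early, over 60% late), the transition state is early; the per cent of the stretch says where it lies on the way, which is another measure.

How high is the saddle? It comes out as a 6.2 kcal/mol barrier in electronic energy above the complex of the two partners at ωB97M-V/def2-TZVP//B3LYP-D3(BJ)/def2-SVP in the gas phase. Beside it stands a 2.9 kcal/mol barrier in electronic energy above the complex of the two partners at B3LYP-D3(BJ)/def2-SVP in the gas phase. The blind forecast of 12.0 kcal/mol for the barrier in electronic energy above the complex of the two partners at B3LYP-D3(BJ)/def2-SVP in the gas phase lies 9.1 kcal/mol over the calculated value.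

Do the two new bonds change together or one after the other? The blind forecast that C8-C9 would change before C1-C3 along the path holds: along the path C1-C3 lags behind C8-C9. In numbers, C8-C9 is half changed at 21% of the stretch of the path in which the bonds change, and C1-C3 is half changed at 59% of that stretch. For the path as a whole, the blind forecast that the path would run in two stages holds: the path runs in two stages through a single transition state, with no minimum between them.

Look now at C1-C3 and C8-C9 along the way: at 50% of the stretch of the path in which the bonds change the electronic energy at B3LYP-D3(BJ)/def2-SVP in the gas phase is 8.2 kcal/mol below the complex of the two partners, with C1-C3 at 2.47 Å (bond order 0.37), C8-C9 at 1.53 Å (0.90). C1-C3 is the bond to watch from here on: at 98% of that stretch the energy is -53.1 kcal/mol, with C1-C3 at 1.70 Å (bond order 0.85), C8-C9 at 1.46 Å (1.06). At 98% of that stretch the path is not yet at its end: the energy there lies 28.1 kcal/mol above the minimum at the product end of the path. The calculation gives a reaction energy of -81.2 kcal/mol in electronic energy between the minima at the two ends of the path at B3LYP-D3(BJ)/def2-SVP in the gas phase.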